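The methyl member: `C/[CH:2]=[N+:6](/C)[O-:7].N#C[C:4]#[C:1]C#N>>C[C@H:2]1[N:6](C)[O:7][C:1](C#N)=[C:4]1C#N`

The acetyl member: `CC(=O)/[CH:2]=[N+:6](/C)[O-:7].N#C[C:4]#[C:1]C#N>>CC(=O)[C@@H:2]1[N:6](C)[O:7][C:1](C#N)=[C:4]1C#N`

The two reactions drawn here belong to one class: read from left to right, each is a 1,3-dipolar cycloaddition of a nitrone to an alkyne.

Same in both: the alkyne, a chain with the triple bond C4-C1 in the middle and a cyano group on each of those two carbons. Same too: the nitrone core, where C2 is double-bonded to N6, N6 has a formal plus charge and carries a methyl group and O7, and O7 has a formal minus charge. C2 also carries one hydrogen. Two bonds form in each reaction: C2-C4 forms between the nitrone carbon and one alkyne carbon, and O7-C1 forms between the nitrone oxygen and the other alkyne carbon. No connection between atoms is lost as drawn. C2-N6 drops to a single bond. The one group that changes sits on C2: a methyl group in the methyl member, an acetyl group in the acetyl member, attached through its carbonyl carbon. C2 is an atom that takes on a new bond, so the changed group stands directly on a reacting atom. Each product is a neutral five-membered ring, running C2, N6, O7, C1, C4 and back to C2. C4-C1 is a double bond there, each of its carbons still has its cyano group, N6 keeps its methyl group, and C2 is a stereocentre holding hydrogen and the varied group.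

The energies at both levels rest on the geometries optimised at B3LYP-D3(BJ)/def2-SVP; for either member a barrier is the height above the separated molecules; every barrier below is an electronic energy in the gas phase; which barrier is the lower is said only for gaps over 1.0 kcal/mol.

At M06-2X/def2-TZVP the calculation gives 5.6 kcal/mol for the methyl member and 9.2 kcal/mol for the acetyl member; between the two lies a gap of 3.6 kcal/mol, the methyl member being the lower.

The methyl member comes to a barrier of 4.3 kcal/mol at ωB97M-V/def2-TZVP, the acetyl member to one of 7.5 kcal/mol: the methyl member has the lower barrier, by 3.2 kcal/mol.

Set against M06-2X/def2-TZVP, ωB97M-V/def2-TZVP moves the methyl member's barrier by -1.3 kcal/mol and the acetyl member's by -1.7 kcal/mol: the gap (the acetyl member's barrier less the methyl member's) goes from +3.6 kcal/mol to +3.2 kcal/mol and so moves by 0.4 kcal/mol.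

Among 292 counted pairs that 296 reactions of the class form, a barrier's move has a median size of 1.2 kcal/mol, a gap's move one of 0.2 kcal/mol, and eight of ten gaps move by no more than 0.3 kcal/mol; the order that is called at M06-2X/def2-TZVP, in 196 pairs, stands at ωB97M-V/def2-TZVP in 182, is turned round in none and is too close to call in 14; this pair is one of those counted.

Turning to a further pair of the class, the gap at M06-2X/def2-TZVP stands for the gap at ωB97M-V/def2-TZVP, give or take 0.3 kcal/mol in eight cases of ten; the barriers themselves move at least twice as far: 1.2 kcal/mol in the median against 0.2 kcal/mol; these numbers leave aside how near either level comes to the truth.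

For this pair the gap's move is 0.4 kcal/mol: beyond the 0.3 kcal/mol that covers eight cases of ten; and the order stands: the lower barrier is the methyl member's at M06-2X/def2-TZVP and at ωB97M-V/def2-TZVP.

How often such an estimate holds was counted on some computed cases of the class; for further cases it may hold less often.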